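`C=C[N:3]=[N+:2]=[N-:6].FC(F)(F)OC[C:7]#[CH:1]>>C=C[n:3]1[n:2][n:6][c:7](COC(F)(F)F)[cH:1]1`

`C=C[N:3]=[N+:2]=[N-:6].c1cc(C[C:7]#[CH:1])co1>>C=C[n:3]1[n:2][n:6][c:7](Cc2ccoc2)[cH:1]1`

The pair shown is made of two reactions of a single class: each time, from left to right as drawn, a 1,3-dipolar cycloaddition of an azide to an alkyne.

The single change between the two reactions lies in the alkyne: the trifluoromethoxy member carries a trifluoromethoxy group where the 3-furyl member carries a 3-furyl group. On the left-hand side of each reaction stand two molecules: vinyl azide, with its nitrogen chain N3, N2, N6, and a terminal alkyne whose triple bond joins C1, which bears hydrogen, to C7, which bears a methylene carbon. On the right-hand side stands one molecule, with a five-membered triazole ring made up of N3, N2, N6, C7 and C1. Two bonds are new on that side, the same in both members: N3-C1 and N6-C7. No pair of atoms bonded on the left-hand side is separated on the right-hand side. The triple bond between C1 and C7 is gone, and C1-C7 stands as a ring bond, as does N2-N6. The changed group sits one atom away from C7: on the left-hand side it is attached to the methylene carbon on the alkyne atom C7, and on the right-hand side to the same methylene carbon on the ring atom C7.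

What is compared throughout is the electronic reaction energy in the gas phase; which member has the lower, that is the more negative, reaction energy is said only for differences above 1.0 kcal/mol; for both members the reaction energy is taken between the separate, relaxed molecules of the two sides, right-hand side less left-hand side; at neither level is a structure relaxed again: reactants and products stand as optimised at B3LYP-D3(BJ)/def2-SVP. The trifluoromethoxy member's reaction energy at B3LYP/def2-SVP amounts to -69.4 kcal/mol, the 3-furyl member's to -68.1 kcal/mol; the trifluoromethoxy member's reaction energy is the lower of the two, by 1.3 kcal/mol. The trifluoromethoxy member has a reaction energy of -74.7 kcal/mol at B3LYP-D3(BJ)/def2-SVP, the 3-furyl member one of -73.8 kcal/mol; the two differ by 0.9 kcal/mol: too close to call. Subtracting the trifluoromethoxy member's reaction energy from the 3-furyl member's gives the energy of a formal exchange: the 3-furyl member's reaction forwards, the trifluoromethoxy member's backwards. The step from B3LYP/def2-SVP to B3LYP-D3(BJ)/def2-SVP changes the reaction energy of the trifluoromethoxy member by -5.3 kcal/mol and that of the 3-furyl member by -5.7 kcal/mol: the difference goes from +1.3 kcal/mol to +0.9 kcal/mol, a change of 0.4 kcal/mol. For 697 counted pairs from 504 reactions of the class, this change of level shifts a reaction energy by 6.4 kcal/mol and the difference within a pair by 0.5 kcal/mol, median sizes; in eight pairs out of ten the difference changes by at most 1.0 kcal/mol; of 446 pairs with a lower member at B3LYP/def2-SVP, that member is still the lower at B3LYP-D3(BJ)/def2-SVP in 388, the other one in 4, and the call is too close in 54; this pair is one of the pairs counted for the class. On a further pair from this class, no correction is applied: the difference at B3LYP/def2-SVP is taken over at B3LYP-D3(BJ)/def2-SVP, and eight times out of ten that misses by 1.0 kcal/mol or less; of the 446 ranked pairs the ranking survives in 388; for a single reaction energy the median shift is 6.4 kcal/mol: at least twice a difference's 0.5 kcal/mol; the 1.0 kcal/mol reflects how the differences scatter, not how accurate either level is. Held against that rule, this pair's difference changes by 0.4 kcal/mol, within the rule's 1.0 kcal/mol; the ranking that can be given at B3LYP/def2-SVP, with the trifluoromethoxy member lower, is too close to call at B3LYP-D3(BJ)/def2-SVP.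

How often such an estimate holds was counted on some computed cases of the class; for further cases it may hold less often.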